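What changes, atom by atom, when this carbene meets this alkyne?

Look at the two molecules on the left and at what the drawing puts on the reacting atoms: `[Cl:1][C:8][Cl:6].CC(C)(c1cccc(Cl)c1)[C:9]#[CH:3]>>CC(C)(c1cccc(Cl)c1)[C:9]1=[CH:3][C@:8]1([Cl:1])[Cl:6]`. As drawn, from left to right, this step is an addition of a singlet carbene to an alkyne (a cyclopropene forms).

The carbene is `[Cl:1][C:8][Cl:6]`. Its carbon, C8, carries two chlorine atoms, Cl1 and Cl6, and these are its only neighbours; it bears no hydrogen. The alkyne is `CC(C)(c1cccc(Cl)c1)[C:9]#[CH:3]`, with its triple bond between C3 and C9 at the end of the chain. C3 is the terminal atom and carries one hydrogen. C9 carries one substituent, a carbon that bears two methyl groups and a benzene ring, and that ring has a chlorine meta to its point of attachment. Neither molecule has a formal charge.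

On the right stands one molecule, the cyclopropene `CC(C)(c1cccc(Cl)c1)[C:9]1=[CH:3][C@:8]1([Cl:1])[Cl:6]`. Two bonds are new on this side, C8-C3 and C8-C9, and they close a three-membered ring of C8, C3 and C9. No atom leaves its partner. What is gone is one of the three links between C3 and C9: the C3-C9 bond, triple on the left, is a double bond on the right, inside the new ring. C8, with two neighbours on the left, has four on the right: Cl1, Cl6, C3 and C9.

All energies are electronic energies in the gas phase; by reaction energy is meant the difference between the separate, relaxed molecules of the two sides; one set of geometries, optimised at B3LYP-D3(BJ)/def2-SVP, serves both levels. The reaction energy of this step is -74.4 kcal/mol at B3LYP-D3(BJ)/def2-SVP, -65.5 kcal/mol at B3LYP-D3(BJ)/def2-TZVP: the reaction energy shifts by +8.9 kcal/mol. Over 239 counted steps of this class, the shift has its median at +8.1 kcal/mol; +6.8 kcal/mol to +9.2 kcal/mol holds eight of ten; this step, one of those counted, lies inside that span. For a further step of this class, add 8.1 kcal/mol to the value at B3LYP-D3(BJ)/def2-SVP, and the result estimates its reaction energy at B3LYP-D3(BJ)/def2-TZVP, usually to within 1.3 kcal/mol, that span's farthest reach from its median; what the margin covers is the shift's spread among the counted steps, not the error of either level. This step by the rule: -74.4 kcal/mol plus 8.1 kcal/mol comes to -66.3 kcal/mol; the value computed at B3LYP-D3(BJ)/def2-TZVP is -65.5 kcal/mol; the difference, 0.8 kcal/mol, is inside the margin.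

How often such an estimate holds was counted on some computed cases of the class; for further cases it may hold less often.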